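The question is how the rearrangement `C[O:6][CH2:4][C:3](C)(O)[CH2:7]N>>C[O:6][C:3](C)(O)[CH2:4][CH2:7]N` runs, bond by bond, and how high its barrier stands.

C3 carries a methyl group, a hydroxyl group and C7, which in turn carries the amino group. C4, the methylene carbon next to C3, carries O6, the oxygen of the methoxy group. Two bonds form, C4-C7 and C3-O6, and two bonds break, C3-C7 and C4-O6, so O6 and C7 trade places between C3 and C4. The reacting atoms form a ring of four atoms at the transition state.

The forecaster reasoned that both groups would have to sit over C3 and C4 at once. It reasoned that each group would then hold partial bonds to both carbons. The forecaster concluded that the barrier would be the price of this costly arrangement. The forecaster expected the two groups to behave differently. Lone pairs on O6 should let it start bridging toward C3 with its bond to C4 still intact. C7 would have no lone pair to offer. The hydroxyl group on C3 should also welcome the incoming oxygen. So C3-O6 should form first, and C7 should then slide over to C4. The forecaster reasoned that the path would therefore run in two stages. The forecaster judged that the two ends would be comparable in stability, so the transition state should sit near the middle of the path.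

Now the calculation. The level is B3LYP-D3(BJ)/def2-SVP in the gas phase and the energies are given in electronic energy, unless something else is named; a barrier is counted from the minimum at the reactant end of the path. Bond orders are Wiberg bond orders in the IAO basis and charges are IAO charges.

The bonds to watch are C3-C7 and C4-O6. At 2% of the stretch of the path in which the bonds change the electronic energy at B3LYP-D3(BJ)/def2-SVP in the gas phase is 26.5 kcal/mol above the minimum at the reactant end of the path, with C4-C7 at 2.50 Å (bond order 0.02), C3-O6 at 2.52 Å (0.03), C3-C7 at 1.87 Å (0.81), C4-O6 at 1.52 Å (0.90).

Where does the transition state lie? The transition state lies at 40% of the stretch of the path in which the bonds change. The blind forecast that the transition state would be central holds: judged by how far the bond changes have come at the transition state, 49% on average (under 40% early, over 60% late), the transition state is central; the per cent of the stretch says where it lies on the way, which is another measure.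

The atoms to look at on that saddle point are C4, C7, C3 and O6. At 40% of the stretch of the path in which the bonds change the electronic energy at B3LYP-D3(BJ)/def2-SVP in the gas phase is 82.9 kcal/mol above the minimum at the reactant end of the path, with C4-C7 at 2.11 Å (bond order 0.38), C3-O6 at 2.46 Å (0.08), C3-C7 at 2.28 Å (0.24), C4-O6 at 2.12 Å (0.23).

The point at 40% of that stretch is not the path's end: its energy stands 89.5 kcal/mol above the minimum at the product end of the path. The reaction comes out with a -6.6 kcal/mol reaction energy in electronic energy between the minima at the two ends of the path at B3LYP-D3(BJ)/def2-SVP in the gas phase. At this level the reaction runs further downhill than the forecaster's guess of comparably stable ends suggested.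

How high is the barrier? The calculation gives an 89.0 kcal/mol barrier in electronic energy above the minimum at the reactant end of the path at ωB97M-V/def2-TZVP//B3LYP-D3(BJ)/def2-SVP in the gas phase. Beside it stands an 82.9 kcal/mol barrier in electronic energy above the minimum at the reactant end of the path at B3LYP-D3(BJ)/def2-SVP in the gas phase. The blind forecast of 68.0 kcal/mol for the barrier in electronic energy above the minimum at the reactant end of the path at B3LYP-D3(BJ)/def2-SVP in the gas phase came out 14.9 kcal/mol too low.

Do the bonds change together or one after the other? The blind forecast that C3-O6 would change before C4-C7 along the path does not hold: along the path C4-C7 changes before C3-O6. Of the bonds that break, C3-C7 is half changed at 26% of the stretch of the path in which the bonds change, and C4-O6 is half changed at 27% of that stretch. Of the bonds that form, C4-C7 is half changed at 45% of that stretch, and C3-O6 is half changed at 72% of that stretch.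

As for the shape of the path, the blind forecast that the path would run in two stages does not hold: the path runs in one stage.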